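How far can the median of a class stand in for one of its members? Let us try it on a reaction that we can draw in a minute and see where the question leads us.

We put the reactant on the board, `C[N:5](C)[CH:8](C)[CH2:1][O:9]N`, and next to it the product, `C[N:5](C)[CH2:1][CH:8](C)[O:9]N`. In the reactant N5, the nitrogen of the dimethylamino group, is bonded to C8, the carbon that also bears a methyl group. C8 is bonded to C1, a methylene carbon, and C1 is bonded to O9, the oxygen of the aminooxy group. In the product the two heteroatoms have traded places along the C1 and C8 pair. We read the bookkeeping straight off the drawings. C1-N5 forms. C8-O9 forms. C1-O9 breaks. C8-N5 breaks. The reacting atoms N5, C8, C1 and O9 make a ring of four atoms at the transition state.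

Now we step back from this molecule to its relatives. What do the members share?

The members of the class share this much: C1-N5 and C8-O9 form, and C1-O9 and C8-N5 break, from one reactant molecule, in the RGD1 data set, computed anew at B3LYP-D3(BJ)/def2-SVP. Nothing else is shared by rule. The numbers of the class are counted over the 52 reactions of this class from the RGD1 data set that we have computed anew, each with a path of our own that joins its two ends.

We begin with geometry and leave the energies for later. How long are the two forming bonds at the saddle points of the relatives? Among them we find a median C1-N5 length of 1.69 Å at the transition states of the class and a median C8-O9 length of 2.27 Å. For the breaking bond to nitrogen the spread runs from a 10th-percentile C8-N5 length of 1.59 Å to a 90th-percentile C8-N5 length of 2.30 Å.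

What does that say for our own molecule, before we look at its saddle point? We take the bonds one by one. For the new bond to nitrogen, the class card's estimate of 1.69 Å for C1-N5 at the transition state, made without this reaction, came out 0.08 Å too long. For the new bond to oxygen, the class card's estimate of 2.27 Å for C8-O9 at the transition state, made without this reaction, came out 0.09 Å too short. For the old bond to oxygen, the class card's estimate of 2.32 Å for C1-O9 at the transition state, made without this reaction, came out 0.02 Å too short. For the old bond to nitrogen, the class card's estimate of 1.68 Å for C8-N5 at the transition state, made without this reaction, came out 0.04 Å too long. The optimised saddle point itself has lengths of 1.61 Å for C1-N5 and 2.36 Å for C8-O9 and 2.34 Å for C1-O9 and 1.64 Å for C8-N5 at the transition state. We look at the two contacts of O9 side by side: C8-O9 at the transition state, 2.36 Å, and C1-O9, 2.34 Å, are about the same.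

A length alone does not tell us how far a bond has changed, so we fix a yardstick: bond orders are Wiberg bond orders in the IAO basis, at B3LYP-D3(BJ)/def2-SVP. Which of the two new bonds has come further? By that yardstick, at the transition state, C8-O9 is less advanced than C1-N5. And at C8, where one bond goes and one comes, C8-N5 is further along than C8-O9 at the transition state. Where along the path does the saddle point lie? On that count, this is a central transition state.

Only now do we turn to the energies, and we write the convention on the board beforehand: unless something else is named, an energy here is an electronic energy at ωB97M-V/def2-TZVP on geometries from B3LYP-D3(BJ)/def2-SVP in the gas phase, and a barrier is counted from the minimum at the reactant end of the path. How high does the class sit? The anchor is a median barrier of the class of 80.5 kcal/mol in electronic energy above the minimum at the reactant end of the path. It is a median, and we keep it apart from the barrier of our own reaction. What does it yield for our reaction? Here the class card's estimate of 80.6 kcal/mol for the barrier in electronic energy above the minimum at the reactant end of the path at ωB97M-V/def2-TZVP//B3LYP-D3(BJ)/def2-SVP in the gas phase, made without this reaction, came out 5.6 kcal/mol too high. How good is this way of estimating across the relatives? Counting gives a mean absolute error of 4.8 kcal/mol for the card's own estimate of the barrier in electronic energy (the median of the other members), each member left out in turn, and for 31% of the members the left-out estimate lies within two kcal/mol of the calculated barrier. Finally we write down what our own molecule has. Between its two ends lies a reaction energy of -3.2 kcal/mol in electronic energy between the minima at the two ends of the path at ωB97M-V/def2-TZVP//B3LYP-D3(BJ)/def2-SVP in the gas phase. For the climb itself the calculation finds a 75.0 kcal/mol barrier in electronic energy above the minimum at the reactant end of the path at ωB97M-V/def2-TZVP//B3LYP-D3(BJ)/def2-SVP in the gas phase.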